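`C[C@]1(C2CC2)C[C@H:5]2[N:3]=[N:1][C@:8]1(C)[N:4]=[N:9]2`

The bonds to be broken are C8-N4 and N9-C5, in the step `C[C@]1(C2CC2)C[C@H:5]2[N:3]=[N:1][C@:8]1(C)[N:4]=[N:9]2>>C[C@]1(C2CC2)C[CH:5]=[N:3][N:1]=[C:8]1C.[N:9]#[N:4]`. The step drawn here, read from left to right, is a retro-Diels-Alder loss of dinitrogen from the bicyclic adduct of an azine and an alkene. The reactant `C[C@]1(C2CC2)C[C@H:5]2[N:3]=[N:1][C@:8]1(C)[N:4]=[N:9]2` is a bicycle whose bridgehead carbons, C5 and C8, are linked by three two-atom bridges. One bridge is the nitrogen pair N3 and N1, joined by a double bond, with N3 on C5 and N1 on C8. The second is the doubly bonded pair N4 and N9, with N4 on C8 and N9 on C5. The third runs from C5 through a methylene group to a quaternary carbon on C8, and that carbon bears a methyl and a cyclopropyl group. C5 carries one hydrogen, and C8 carries a methyl group. The pair N4 and N9 leaves as dinitrogen `[N:9]#[N:4]`, in which N4-N9 is a triple bond. In the six-membered ring of `C[C:8]1=[N:1][N:3]=[CH:5]C[C@]1(C)C1CC1`, C5-N3 and C8-N1 are double bonds and N3-N1 is a single bond, which leaves C5 with its hydrogen and C8 with its methyl group. On geometries from B3LYP-D3(BJ)/def2-SVP throughout: electronic energies in the gas phase, with barriers from the reactant at its lowest located minimum. +0.5 kcal/mol: by so much this step's barrier moves from B3LYP/def2-SVP, 9.4 kcal/mol, to B3LYP-D3(BJ)/def2-SVP, 9.9 kcal/mol. Among the 376 steps of its class computed alike the median move is +0.3 kcal/mol; between +0.1 kcal/mol and +0.6 kcal/mol lie eight of ten: this step lies inside that span. The class's median move is small, +0.3 kcal/mol, so it is the allowance that counts; for a next step computed alike expect the barrier at B3LYP-D3(BJ)/def2-SVP within 0.3 kcal/mol of its barrier at B3LYP/def2-SVP plus the class's median: in the class itself that held for eight of ten or more of the steps. Two distances for this step: 0.5 kcal/mol between its barriers at B3LYP/def2-SVP and at B3LYP-D3(BJ)/def2-SVP as they stand, 0.2 kcal/mol once the median is added (9.7 kcal/mol): the latter is within the allowance. This step belongs to the 376 steps counted.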